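Let us put the reaction on the board: `C=CC[N+:3](=[CH2:9])[O-:7].CC[C:6](C)=[CH2:2]>>C=CC[N:3]1[CH2:9][CH2:2][C@:6](C)(CC)[O:7]1`. On the nitrone `C=CC[N+:3](=[CH2:9])[O-:7]`, C9 is a methylene end and O7 carries the negative formal charge, with N3 between them bearing the positive one. The alkene `CC[C:6](C)=[CH2:2]` has a methylene end at C2, and C6 carries a methyl and an ethyl group. We see two bonds form, C9-C2 and O7-C6, and a ring of five atoms closes. C9-N3 and C2-C6 each drop to a single bond. The allyl group sits on N3. Now we swap it for a cyclopropyl group and draw the second nitrone, `C1CC1[N+:3](=[CH2:9])[O-:7]`, with the same alkene beside it. N3 gains neither new bond, but it stands next to C9 and O7, the two dipole atoms that do.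

From these structures the forecaster expected the cyclopropyl group to feed electron density into the nitrone through its bent ring bonds. That push should make the contact between the nitrone's empty orbital and the alkene's occupied orbital slightly weaker. The branched carbon should also add a little size near nitrogen. The forecaster reasoned that the push would stay small after passing through nitrogen. The allyl group should offer no meaningful stabilization in return. The forecaster concluded that the two barriers would be about the same, with a small gap.

Unless the sentence names something else, read every energy as electronic energy at ωB97M-V/def2-TZVP on geometries from B3LYP-D3(BJ)/def2-SVP in the gas phase and every barrier as measured from the separated molecules. The blind forecast that the two barriers would come out about the same does not hold: the barrier in electronic energy above the separated molecules at ωB97M-V/def2-TZVP//B3LYP-D3(BJ)/def2-SVP in the gas phase for the cyclopropyl member, 15.7 kcal/mol, is higher than that for the allyl member, 11.9 kcal/mol. Now the size of the gap. The blind forecast of 0.6 kcal/mol for the gap between the two barriers in electronic energy above the separated molecules at ωB97M-V/def2-TZVP//B3LYP-D3(BJ)/def2-SVP in the gas phase came out 3.2 kcal/mol too small. Going from the allyl group to the cyclopropyl group on N3, the barrier in electronic energy above the separated molecules at ωB97M-V/def2-TZVP//B3LYP-D3(BJ)/def2-SVP in the gas phase of the cyclopropyl member lies 3.8 kcal/mol above that of the allyl member.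

We now look at each member's transition state and ask about the two forming bonds. Bond orders are Wiberg bond orders in the IAO basis, at B3LYP-D3(BJ)/def2-SVP. The two members are about the same in the mean share of their change in bond order that the two forming bonds have made, the share of its change in bond order that C9-C2 has made, the share of its change in bond order that O7-C6 has made and the synchronicity, all at the transition state. As for the position along the path, the transition state is early in both members.

Where does each step end? For the finished rings, the reaction energy in electronic energy between the separate, relaxed molecules of the two sides at ωB97M-V/def2-TZVP//B3LYP-D3(BJ)/def2-SVP in the gas phase for the allyl member, -36.8 kcal/mol, and that for the cyclopropyl member, -36.2 kcal/mol, are about the same.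

We close with one further pair of barriers. The barrier in electronic energy above the separated molecules at B3LYP-D3(BJ)/def2-SVP in the gas phase for the allyl member, 6.5 kcal/mol, is lower than that for the cyclopropyl member, 10.9 kcal/mol.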